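`COC(=O)[C:7]1=[C:1](C(C)C)[N:3](C)[C:2](=[O:6])[C:9]1=[O:4]>>COC(=O)[C:7](/[C:1](C(C)C)=[N:3]/C)=[C:9]=[O:4].[C-:2]#[O+:6]`

`COC(=O)[C:7]1=[C:1](C(F)(F)F)[N:3](C)[C:2](=[O:6])[C:9]1=O>>COC(=O)[C:7](/[C:1](C(F)(F)F)=[N:3]/C)=[C:9]=O.[C-:2]#[O+:6]`

The two reactions drawn here belong to one class: read from left to right, each is a loss of carbon monoxide from a pyrrole-2,3-dione to an imidoylketene.

One group is all that changes between the two drawings: the isopropyl member has an isopropyl group on C1, and the trifluoromethyl member has a trifluoromethyl group on that same carbon. Each starting material is a five-membered ring built from C7, C1, N3, C2 and C9. C7 and C1 are joined by the ring's double bond. C7 carries a methyl ester, N3 carries a methyl group, and C2 and C9 are neighbouring carbonyl carbons, with O6 on C2.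

In both reactions two ring bonds break, N3-C2 and C2-C9, and no new pair of atoms becomes bonded. The two products are carbon monoxide, made of C2 and O6, and an open-chain imidoylketene. C2-O6 rises to a triple bond. N3-C1 rises to a double bond, which gives an imine with the methyl group still on N3. C7-C1 drops to a single bond. C9-C7 rises to a double bond, and with the oxygen on C9 this makes the ketene unit, while C7 keeps the methyl ester.

The changed group stays on C1. C1 is an end of neither breaking bond, and it is bonded directly to N3, which is an end of N3-C2. N3-C1 and C7-C1 both end on C1.

Every barrier below is an electronic energy in the gas phase; for either member a barrier is the height above the reactant at its lowest located minimum; each structure is the one optimised at B3LYP-D3(BJ)/def2-SVP, whatever the level of its energy; at 1.0 kcal/mol or less a gap counts as too close to call.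

The isopropyl member's barrier stands at 49.7 kcal/mol and the trifluoromethyl member's at 43.3 kcal/mol at B3LYP-D3(BJ)/def2-SVP: the two lie 6.4 kcal/mol apart, and the trifluoromethyl member has the lower barrier.

At B3LYP-D3(BJ)/def2-TZVP the calculation gives 44.2 kcal/mol for the isopropyl member and 38.6 kcal/mol for the trifluoromethyl member: the two lie 5.6 kcal/mol apart, and the trifluoromethyl member has the lower barrier.

Set against B3LYP-D3(BJ)/def2-SVP, B3LYP-D3(BJ)/def2-TZVP moves the isopropyl member's barrier by -5.5 kcal/mol and the trifluoromethyl member's by -4.7 kcal/mol; the gap between the two, counted as the trifluoromethyl member's barrier less the isopropyl member's, changes from -6.4 kcal/mol to -5.6 kcal/mol, by 0.8 kcal/mol.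

Across 202 counted pairs of 139 reactions in this class, the median size of a barrier's move is 5.1 kcal/mol, that of a gap's move 0.3 kcal/mol; 0.5 kcal/mol or less is the move of eight gaps in ten; 139 of the pairs have a gap that is called at B3LYP-D3(BJ)/def2-SVP: at B3LYP-D3(BJ)/def2-TZVP the order is kept in 126 of these, turned round in none and too close to call in 13; this pair is one of those counted.

For a further pair of this class, the gap at B3LYP-D3(BJ)/def2-SVP carries over to B3LYP-D3(BJ)/def2-TZVP as it is, within 0.5 kcal/mol in eight cases of ten; a single barrier is another matter: its median move, 5.1 kcal/mol, is at least twice the gap's, 0.3 kcal/mol; the 0.5 kcal/mol comes from the spread of the gaps' moves and says nothing of the error of either level.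

Here the gap moves by 0.8 kcal/mol, which is beyond the allowance of 0.5 kcal/mol; and the order stands: the lower barrier is the trifluoromethyl member's at B3LYP-D3(BJ)/def2-SVP and at B3LYP-D3(BJ)/def2-TZVP.

How often such an estimate holds was counted on some computed cases of the class; for further cases it may hold less often.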